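`C[C:4](C)=[CH2:6].N=[C:7]=[O:2]`

"If I replace a hydrogen on C6 with a hydroxy group, what happens to the barrier of this ring closure?"

Good question, and we can begin with the drawings. The hydrogen member joins `[CH2:6]=[C:4](C)C` to `N=[C:7]=[O:2]` and ends in `[H]/N=[C:7]1\[CH2:6][C:4](C)(C)[O:2]1`. The hydroxy member starts instead from `C[C:4](C)=[CH:6]O`. C4 bears two methyl groups in both members. C6 bears the group that varies: a hydrogen in one member, a hydroxy group in the other. C7 is the central carbon of the partner, bonded to nitrogen and to O2. C6-C7 forms and C4-O2 forms, closing a ring of four atoms. C4-C6 drops to a single bond, and C7-O2 drops to a single bond. The varied group sits directly on a reacting atom, one that gains a new bond.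

A forecaster saw these structures with no numbers. The forecaster reasoned that C6 would bond to C7 and that positive character would gather on C4 until O2 arrived. The forecaster expected the two methyl groups to suit this in the hydrogen member. It argued that a hydroxy group on C6 would push electrons toward C4, which would work against the ring closure. It also expected a substituted C6 to make the new bond harder to form. The forecaster concluded that the hydrogen member would have the lower barrier, and it guessed a size for that gap.

Energies are given in electronic energy at ωB97M-V/def2-TZVP//B3LYP-D3(BJ)/def2-SVP in the gas phase, unless something else is named, and a barrier is counted from the complex of the two partners. For the direction, the blind forecast that the hydrogen member would have the lower barrier holds: the barrier in electronic energy above the complex of the two partners at ωB97M-V/def2-TZVP//B3LYP-D3(BJ)/def2-SVP in the gas phase for the hydrogen member, 49.6 kcal/mol, is lower than that for the hydroxy member, 50.8 kcal/mol. The blind forecast of 3.0 kcal/mol for the gap by which the hydrogen member would lie below the other, both barriers taken in electronic energy above the complex of the two partners at ωB97M-V/def2-TZVP//B3LYP-D3(BJ)/def2-SVP in the gas phase, came out 1.8 kcal/mol too large, which counts as a hit. Read from one member to the other, the barrier in electronic energy above the complex of the two partners at ωB97M-V/def2-TZVP//B3LYP-D3(BJ)/def2-SVP in the gas phase of the hydroxy member lies 1.2 kcal/mol above that of the hydrogen member.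

Now let us take each transition state bond by bond. Charges are IAO charges and bond orders are Wiberg bond orders in the IAO basis, at B3LYP-D3(BJ)/def2-SVP. The bond to ask about next is C6-C7, on the carbon that carries the changed group. For this bond, the share of its change in bond order that C6-C7 has made at the transition state of the hydroxy member, 71%, is larger than that at the transition state of the hydrogen member, 61%. Each member has its own balance between the two new bonds: at the transition state of the hydrogen member, C4-O2 is less advanced than C6-C7, and at the transition state of the hydroxy member, C4-O2 is less advanced than C6-C7. Turning to the ring-closing side, the two members are about the same in the share of its change in bond order that C4-O2 has made, the charge on C4 and the charge on O2, all at the transition state.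

Next come the two ends of C6-C7. The charge on C6 at the transition state of the hydrogen member, -0.38 e, is more negative than that at the transition state of the hydroxy member, -0.01 e. At the other end of that bond, the charge on C7 at the transition state of the hydrogen member, 0.43 e, is more positive than that at the transition state of the hydroxy member, 0.40 e.

Where does each path end? The reaction energy in electronic energy between the minima at the two ends of the path at ωB97M-V/def2-TZVP//B3LYP-D3(BJ)/def2-SVP in the gas phase for the hydroxy member, 6.2 kcal/mol, is higher than that for the hydrogen member, 3.0 kcal/mol.

The geometry calculation itself comes to a barrier for the hydrogen member of 48.5 kcal/mol in electronic energy above the complex of the two partners at B3LYP-D3(BJ)/def2-SVP in the gas phase. For the other member it comes to a barrier for the hydroxy member of 49.9 kcal/mol in electronic energy above the complex of the two partners at B3LYP-D3(BJ)/def2-SVP in the gas phase.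

Does the barrier go along with the share of its change in bond order that C6-C7 has made at the transition state?

In this pair the lower barrier in electronic energy above the complex of the two partners at ωB97M-V/def2-TZVP//B3LYP-D3(BJ)/def2-SVP in the gas phase goes with the smaller share of its change in bond order that C6-C7 has made at the transition state.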